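Start with what the drawing allows and nothing beyond it. The reactant `O=[S:7]1(=O)[CH2:3][CH:8]=[CH:1][C@@H:2]1c1cccc(Cl)c1` is a five-membered cyclic sulfone. S7 carries two oxygens and is bonded to C2 and to C3. C3 is a plain methylene end. C2 bears a hydrogen and a chlorophenyl ring with its chlorine in the meta position. C1 and C8 stand between these two carbons, joined by the ring's double bond. Comparing the two sides of the reaction settles which bonds must change. C3-S7 and C2-S7 break, and the sulfur leaves with its two oxygens as sulfur dioxide. In the remaining chain, C3-C8 and C1-C2 each rise to a double bond, and C8-C1 drops to a single bond. The product left behind is the diene `C=C/C=C/c1cccc(Cl)c1`.

The drawing stops there. What still has to be known is how high the barrier stands, where the transition state lies, how many stages the path has, and in what sequence the two carbon-sulfur bonds give way.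

From the structures alone, a forecast would run as follows. The forecaster reasoned that the chlorophenyl ring on C2 would help that carbon, and that C3 would have no such help. The forecaster argued that electron deficiency or radical character developing at C2 would spread into the ring. C2-S7 was therefore expected to stretch first, with C3-S7 giving way only past the transition state. The forecaster concluded that this imbalance would give a path in two consecutive stages. It judged the electronic profile to be endothermic and expected the transition state to sit midway along the path. The forecaster expected the loss of the sulfonyl group at the benzylic position to ease the barrier somewhat, and it guessed a figure for the height.

Each of these claims needs testing, and the terms have to be fixed first. Unless something else is named, an energy here is an electronic energy at B3LYP-D3(BJ)/def2-SVP in the gas phase, and a barrier is counted from the minimum at the reactant end of the path. The bond orders are of Wiberg's kind, in the IAO basis.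

On the climb, the thing to look at is the distance from S7 to each of C2 and C3, with the bond order of each. At 25% of the stretch of the path in which the bonds change the electronic energy at B3LYP-D3(BJ)/def2-SVP in the gas phase is 10.6 kcal/mol above the minimum at the reactant end of the path, with C3-S7 at 1.94 Å (bond order 0.65), C2-S7 at 2.17 Å (0.49).

How high is the saddle point itself? The calculation gives a 15.7 kcal/mol barrier in electronic energy above the minimum at the reactant end of the path at B3LYP-D3(BJ)/def2-SVP in the gas phase. Beside it stands a 29.4 kcal/mol barrier in electronic energy above the minimum at the reactant end of the path at ωB97M-V/def2-TZVP//B3LYP-D3(BJ)/def2-SVP in the gas phase. For the height, the blind forecast of 32.0 kcal/mol for the barrier in electronic energy above the minimum at the reactant end of the path at B3LYP-D3(BJ)/def2-SVP in the gas phase lies 16.3 kcal/mol over the calculated value.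

Where on the path does that maximum stand? The transition state lies at 47% of the stretch of the path in which the bonds change. The blind forecast that the transition state would be central holds: judged by how far the bond changes have come, the transition state is central.

Past the saddle point, the same two distances and bond orders are what to read again. At 74% of the stretch of the path in which the bonds change the electronic energy at B3LYP-D3(BJ)/def2-SVP in the gas phase is 9.9 kcal/mol above the minimum at the reactant end of the path, with C3-S7 at 2.60 Å (bond order 0.13), C2-S7 at 2.65 Å (0.10).

How many stages does the path run in, then? The blind forecast that the path would run in two stages does not hold: the path runs in one stage.

That leaves the sequence, the hardest question to pin down. Each breaking bond has its own midpoint of change: C2-S7 is half changed at 40% of the stretch of the path in which the bonds change, and C3-S7 is half changed at 49% of that stretch. On the sequence of the two, the blind forecast that C2-S7 would change before C3-S7 along the path has the numbers leaning its way: they put C2-S7 ahead, though not by enough on every measure for a firm call.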